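`FC(F)(F)O[C:7]1=[C:6](Cl)[C:10](=[O:4])[C:5](=[O:8])[O:1]1`

The bonds that have to break are O1-C5 and C5-C10, and the reaction as drawn is `FC(F)(F)O[C:7]1=[C:6](Cl)[C:10](=[O:4])[C:5](=[O:8])[O:1]1>>[O+:8]#[C-:5].FC(F)(F)O[C:7](=[O:1])[C:6](Cl)=[C:10]=[O:4]`. No new connection between atoms has to be made. The reactant `[O:8]=[C:5]1[O:1][C:7](OC(F)(F)F)=[C:6](Cl)[C:10]1=[O:4]` is a five-membered ring of O1, C5, C10, C6 and C7, with carbonyl groups at C5 and C10, a chlorine on C6 and a trifluoromethoxy group on C7. As drawn, from left to right, this step is a loss of carbon monoxide from a furan-2,3-dione to an alpha-oxoketene. Breaking O1-C5 and C5-C10 releases C5 with O8 as carbon monoxide, `[C-]#[O+]`. What remains is the open chain `[O:4]=[C:10]=[C:6](Cl)[C:7](=[O:1])OC(F)(F)F`. In this chain O1-C7 rises to a double bond, C6-C7 drops to a single bond and C10-C6 rises to a double bond, while in the carbon monoxide C5-O8 rises to a triple bond. O1 stays bonded to C7, C10 stays bonded to O4, and the chlorine and the trifluoromethoxy group keep their carbons.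

One molecule thus becomes two, and two questions are open. How high does the saddle point between these structures lie, and what separates the two sides of the step? How far do those numbers differ from one level of theory to another?

The saddle point and the minima on both sides were optimised at B3LYP-D3(BJ)/def2-SVP in the gas phase, and every other level named below is a single-point energy on those geometries. Barriers are counted from the reactant at its lowest located minimum; unless something else is named they are given in electronic energy, in the gas phase, at B3LYP-D3(BJ)/def2-SVP. The calculation gives a 17.9 kcal/mol barrier in electronic energy above the reactant at its lowest located minimum at B3LYP-D3(BJ)/def2-SVP in the gas phase for this step. The step as a whole comes with a 9.8 kcal/mol reaction energy in electronic energy between the separate, relaxed molecules of the two sides at B3LYP-D3(BJ)/def2-SVP in the gas phase.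

What does the dispersion term contribute? At B3LYP-D3(BJ)/def2-SVP, in electronic energy, the D3(BJ) dispersion term moves the barrier, counted from the reactant at its lowest located minimum, by 0.2 kcal/mol, which counts as about the same. With that term left out and the basis set kept, the step shows an 18.1 kcal/mol barrier in electronic energy above the reactant at its lowest located minimum at B3LYP/def2-SVP//B3LYP-D3(BJ)/def2-SVP in the gas phase. Beside it stands a 6.7 kcal/mol reaction energy in electronic energy between the separate, relaxed molecules of the two sides at B3LYP/def2-SVP//B3LYP-D3(BJ)/def2-SVP in the gas phase.

What does the step show with another basis set? Its saddle point lies at a 17.5 kcal/mol barrier in electronic energy above the reactant at its lowest located minimum at B3LYP/6-31G(d)//B3LYP-D3(BJ)/def2-SVP in the gas phase. The two sides are separated by a 7.8 kcal/mol reaction energy in electronic energy between the separate, relaxed molecules of the two sides at B3LYP/6-31G(d)//B3LYP-D3(BJ)/def2-SVP in the gas phase. Going from B3LYP-D3(BJ)/def2-SVP to B3LYP/6-31G(d)//B3LYP-D3(BJ)/def2-SVP, in electronic energy in the gas phase, moves the barrier, counted from the reactant at its lowest located minimum, by 0.4 kcal/mol, which counts as about the same.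

For the saddle point, another functional and another basis set yield an 18.0 kcal/mol barrier in electronic energy above the reactant at its lowest located minimum at ωB97X-D/6-311+G(d,p)//B3LYP-D3(BJ)/def2-SVP in the gas phase. The two sides are here separated by a 4.0 kcal/mol reaction energy in electronic energy between the separate, relaxed molecules of the two sides at ωB97X-D/6-311+G(d,p)//B3LYP-D3(BJ)/def2-SVP in the gas phase. Going from B3LYP-D3(BJ)/def2-SVP to ωB97X-D/6-311+G(d,p)//B3LYP-D3(BJ)/def2-SVP, in electronic energy in the gas phase, moves the barrier, counted from the reactant at its lowest located minimum, by 0.1 kcal/mol, which counts as about the same.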